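`CN(C)C(=O)[N-:4]/[N+:9](C)=[N:6]/C.FC(F)(F)[C:1]#[CH:5]>>CN(C)C(=O)[N:4]1[N:9](C)[N:6](C)[C:1](C(F)(F)F)=[CH:5]1`

`C/[N:6]=[N+:9](\C)[N-:4]c1ccccc1.FC(F)(F)[C:1]#[CH:5]>>C[N:6]1[N:9](C)[N:4](c2ccccc2)[CH:5]=[C:1]1C(F)(F)F`

The two reactions shown share their class: either one, taken from left to right as drawn, is a 1,3-dipolar cycloaddition of an azimine to an alkyne.

Both the dimethylcarbamoyl member and the phenyl member take the same alkyne, with the trifluoromethyl group on C1 and a hydrogen on C5, and a chain of three nitrogen atoms, N6, N9 and N4, with a methyl group on N6 and another on N9. Each left-hand side holds these two separate molecules, and in the nitrogen chain N9 bears a formal positive charge and N4 a formal negative charge. Each right-hand side holds one neutral molecule built on a ring of five atoms: N4, N9, N6, C1 and C5. The right-hand side has two bonds that the left-hand side has not, N6-C1 and N4-C5. N6-N9, drawn double on the left-hand side, drops to a single bond. C1-C5, a triple bond on the left-hand side, stands as a double bond on the right-hand side. No link between two atoms is gone. The one group that is changed is the substituent on N4. In the dimethylcarbamoyl member, N4 bears the dimethylcarbamoyl group through its carbonyl carbon; in the phenyl member, N4 bears the phenyl ring through a ring carbon. On both sides of each reaction the group stands directly on N4, one end of the new bond N4-C5. On the right-hand side, N4 links the group to C5 and to N9.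

Lower means further towards the negative; at 1.0 kcal/mol or less apart, two reaction energies are too close to call; what is compared throughout is the electronic reaction energy in the gas phase; a reaction energy is, for both members, the difference between the separate, relaxed molecules of the two sides, left-hand side subtracted from right-hand side; at neither level is a structure relaxed again: reactants and products stand as optimised at B3LYP-D3(BJ)/def2-SVP.

For the reaction energy at B3LYP/def2-SVP the calculation returns -56.6 kcal/mol for the dimethylcarbamoyl member and -55.8 kcal/mol for the phenyl member; the two differ by 0.8 kcal/mol: too close to call.

At B3LYP-D3(BJ)/def2-SVP the dimethylcarbamoyl member shows a reaction energy of -64.8 kcal/mol, the phenyl member one of -63.7 kcal/mol: the dimethylcarbamoyl member is lower in reaction energy by 1.1 kcal/mol.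

The difference, the phenyl member's reaction energy less the dimethylcarbamoyl member's, is what a formal exchange would cost or give: the phenyl member's reaction forwards together with the dimethylcarbamoyl member's backwards.

On going from B3LYP/def2-SVP to B3LYP-D3(BJ)/def2-SVP the reaction energy of the dimethylcarbamoyl member shifts by -8.2 kcal/mol, the one of the phenyl member by -7.9 kcal/mol; with its sign, the difference is +0.8 kcal/mol before and +1.1 kcal/mol after the change, 0.3 kcal/mol apart.

For 570 pairs from 377 reactions of the class, one reaction energy shifts by 8.0 kcal/mol and a pair's difference by 0.4 kcal/mol (median sizes); in eight pairs out of ten the difference changes by 0.9 kcal/mol at most; a lower member is named at B3LYP/def2-SVP in 460 pairs; at B3LYP-D3(BJ)/def2-SVP that member stays lower in 424, gives way in none, and the call is too close in 36; this pair was itself counted.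

For one more pair from the class, estimate the difference at B3LYP-D3(BJ)/def2-SVP by the one at B3LYP/def2-SVP; eight times out of ten the two lie within 0.9 kcal/mol; the ranking is kept in 424 of 460 ranked pairs; for a single reaction energy the median shift is 8.0 kcal/mol, two times the difference's 0.4 kcal/mol or more; whether either level is right in itself, these counts do not say.

In this pair the difference changes by 0.3 kcal/mol, within the rule's 0.9 kcal/mol; and a ranking is possible at B3LYP-D3(BJ)/def2-SVP (the dimethylcarbamoyl member lower) but not at B3LYP/def2-SVP.

How often such an estimate holds was counted on some computed cases of the class; for further cases it may hold less often.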